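`[CH2:2]=[N+:6]=[N-:7].COC(=O)[C:9](OC(C)=O)=[CH2:3]`

C9 of the alkene `COC(=O)[C:9](OC(C)=O)=[CH2:3]` carries two groups, an acetoxy group through its oxygen and a methyl ester through its carbonyl carbon, while C3, the other end of the C9-C3 double bond, is a bare methylene with two hydrogens. The partner `[CH2:2]=[N+:6]=[N-:7]` is diazomethane: C2 is a methylene as well, double-bonded to N6, which carries the formal plus charge, and N6 is double-bonded to the terminal N7, which carries the formal minus charge. The reaction as drawn: `[CH2:2]=[N+:6]=[N-:7].COC(=O)[C:9](OC(C)=O)=[CH2:3]>>COC(=O)[C@@:9]1(OC(C)=O)[CH2:2][N:6]=[N:7][CH2:3]1`. The step drawn here, read from left to right, is a 1,3-dipolar cycloaddition of a diazo compound to an alkene.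

Now the bonds, by label. C2-C9 forms: the diazo carbon attaches to the alkene carbon that holds the acetoxy group and the ester. N7-C3 forms: the terminal nitrogen attaches to the bare methylene of the alkene. So two bonds form, and each joins one end of the diazo unit to one end of the alkene. C2-N6 drops to a single bond. C9-C3 drops to a single bond as well. The acetoxy group and the ester take part in none of these changes as drawn; both stay on C9.

The product `COC(=O)[C@@:9]1(OC(C)=O)[CH2:2][N:6]=[N:7][CH2:3]1` has a new ring running C9, C2, N6, N7, C3 and back to C9, with a nitrogen-nitrogen double bond as its one double bond and with the formal charges of the diazo unit gone. C9 now bears four single bonds, to C2, C3, the acetoxy oxygen and the ester carbon. C2 is a ring methylene between C9 and N6, and C3 is a ring methylene between C9 and N7.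

Counted from the separated molecules: electronic energies, gas phase, geometries from B3LYP-D3(BJ)/def2-SVP throughout. The barrier of this step: 10.8 kcal/mol at B3LYP-D3(BJ)/def2-SVP; 13.3 kcal/mol at B3LYP-D3(BJ)/def2-TZVP; the move, +2.5 kcal/mol. The 633 steps of its class computed alike show +2.9 kcal/mol in the median for that change, eight of ten between +2.1 kcal/mol and +4.3 kcal/mol: this step lies inside that span. In eight of ten or more of these steps the class's median, added to the barrier at B3LYP-D3(BJ)/def2-SVP, gave the barrier at B3LYP-D3(BJ)/def2-TZVP to within 1.4 kcal/mol: on a next step of the class computed alike allow for that much. Tried on this step: 13.7 kcal/mol expected, 13.3 kcal/mol found at B3LYP-D3(BJ)/def2-TZVP: off by 0.4 kcal/mol, inside the allowance.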